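Do the two new bonds of this ring close at one pace, or does one of them run ahead of the other? Start from the drawing: `FC(F)[C:1]#[N+:2][CH2-:8].COC(=O)[C:4]#[N:3]>>COC(=O)[C:4]1=[N:3][CH2:8][N:2]=[C:1]1C(F)F`.

As drawn, from left to right, this step is a 1,3-dipolar cycloaddition of a nitrile ylide to a cyano group.

Partner A is `[CH2-:8][N+:2]#[C:1]C(F)F`, which bears C1, N2 and C8, and partner B is `COC(=O)[C:4]#[N:3]`, which bears N3 and C4. Read the structures atom by atom. In partner A, C1 carries the difluoromethyl group and is triple-bonded to N2. N2 holds the methylene end, C8, which is drawn with the negative formal charge. In partner B, C4 carries the ester group and is triple-bonded to N3. What has to happen? Two bonds form, C1-C4 and C8-N3. The product is drawn as a five-membered ring. The triple bonds C4-N3 and C1-N2 are drawn as double bonds there. You have three things to settle: how far the bonds have come at the transition state, which partner gives electrons, and how high the climb is.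

Take the geometry of the transition state. The optimised structure has lengths of 2.24 Å for C1-C4 and 2.31 Å for C8-N3 at the transition state. The closed ring has a C1-C4 distance of 1.49 Å at the product end of the path and a C8-N3 distance of 1.45 Å.

The charges are IAO charges and the bond orders are of Wiberg's kind, in the IAO basis, at B3LYP-D3(BJ)/def2-SVP. With that in hand, how far has each new bond come? The bond order of C1-C4 at the transition state, 0.25, and that of C8-N3, 0.24, are about the same. C1-C4 has made 24% of its change in bond order at the transition state, and C8-N3 has made 23% of its change in bond order. What about C4-N3 and C8-N2, whose orders go down along the path? The same structure has C4-N3 with a bond order of 2.59 and C8-N2 with a bond order of 1.52.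

And the pace? At the transition state, C1-C4 and C8-N3 are about equally far along, and along the path C8-N3 and C1-C4 change together. The path has a single stage, and the transition state is early.

Which partner gives electrons? Partner A has given up 0.18 e of charge at the transition state, and partner B has taken up 0.18 e of charge at the transition state. Look at the methylene end for the same question: the calculation sets a charge of -0.24 e on C8 at the reactant end of the path beside a charge of -0.12 e on C8 at the transition state.

How high is the climb? Here the level is ωB97M-V/def2-TZVP//B3LYP-D3(BJ)/def2-SVP in the gas phase, energies are told in electronic energy and a barrier is measured from the complex of the two partners, save where something else is named. The step has to pass a barrier of 9.9 kcal/mol above the complex of the two partners, in electronic energy at ωB97M-V/def2-TZVP//B3LYP-D3(BJ)/def2-SVP in the gas phase.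

Where does the step end? The path closes with a reaction energy of -61.8 kcal/mol between the minima at the two ends of the path, in electronic energy at ωB97M-V/def2-TZVP//B3LYP-D3(BJ)/def2-SVP in the gas phase.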